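Look at this step with me: `N#CC[N:4]=[N+:9]=[N-:7].C=CC(=O)[CH:5]=[CH2:8]>>C=CC(=O)[C@H:5]1[N:4](CC#N)[N:9]=[N:7][CH2:8]1`. The forecaster's first thought on seeing these structures was that both molecules would be short of electrons. The step drawn here, read from left to right, is a 1,3-dipolar cycloaddition of an azide to an alkene. Partner A is `N#CC[N:4]=[N+:9]=[N-:7]`, which bears N4, N7 and N9, and partner B is `C=CC(=O)[CH:5]=[CH2:8]`, which bears C5 and C8.

Read the drawing before you go on. The cyanomethyl group stands on N4, N9 is the central nitrogen and N7 is the terminal one. In partner B, C5 carries the carbonyl group and C8 is the terminal methylene end of that vinyl group. The second vinyl group stays as drawn on the other side of the carbonyl. N4-C5 and N7-C8 are the two new bonds, so a five-membered ring closes.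

What would you look for in the barrier? The forecaster reasoned that the cyanomethyl group would make the azide a poorer nucleophile than a plain alkyl azide. The ketone was thought to make C8 the electrophilic end. The forecaster judged the pairing of an electron-poor dipole with an electron-poor alkene a mild mismatch. That mismatch should put the barrier on the high side. The forecaster reasoned that joining two molecules into one ordered cyclic transition state would add an entropic penalty on top of the electronic barrier.

And the two new bonds at the transition state? The forecaster mistook N7 for the azide's most nucleophilic atom, which is in fact the substituted nitrogen N4, and thought that N7 would reach for C8. N7-C8 should therefore be the shorter bond. N4-C5 should stay the longer one, with the acyl group on C5 and the substituent on N4. How far along the path should the saddle point sit? The forecaster reasoned that a strongly exothermic step would still demand substantial bond formation, and that the transition state would be central.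

Now to the calculation. How high is the climb? Unless something else is named, an energy here is a free energy (harmonic, 1 atm) at ωB97M-V/def2-TZVP on geometries from B3LYP-D3(BJ)/def2-SVP in the gas phase and a barrier is counted from the separated molecules. Begin with the raw electronic energy, where the calculation has a 9.1 kcal/mol barrier in electronic energy above the separated molecules at B3LYP-D3(BJ)/def2-SVP in the gas phase. Keeping the structures of the saddle point and of the minima on both sides as B3LYP-D3(BJ)/def2-SVP gave them, the barrier in free energy (harmonic, 1 atm) above the separated molecules in the gas phase is 22.8 kcal/mol at B3LYP-D3(BJ)/def2-SVP, 26.5 kcal/mol at M06-2X/6-31G(d), 25.7 kcal/mol at PBE0-D3(BJ)/def2-TZVP, 27.3 kcal/mol at ωB97X-D/def2-SVP and 29.4 kcal/mol at ωB97M-V/def2-TZVP. The blind forecast of 30.0 kcal/mol for the barrier in free energy (harmonic, 1 atm) above the separated molecules at ωB97M-V/def2-TZVP//B3LYP-D3(BJ)/def2-SVP in the gas phase turned out 0.6 kcal/mol too high, which counts as a hit.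

What does the distortion of the two partners cost? The electronic distortion energy of partner A at B3LYP-D3(BJ)/def2-SVP in the gas phase, 22.6 kcal/mol, is larger than that of partner B, 6.7 kcal/mol. Against those costs stands an electronic interaction energy of -20.1 kcal/mol between the two distorted partners at the transition state at B3LYP-D3(BJ)/def2-SVP in the gas phase. And once the ring has closed? The step comes with a reaction energy that comes to -15.5 kcal/mol in free energy (harmonic, 1 atm) between the separate, relaxed molecules of the two sides at ωB97M-V/def2-TZVP//B3LYP-D3(BJ)/def2-SVP in the gas phase.

Now the new bonds at the saddle point. At the terminal nitrogen, the optimised structure has N7-C8 at 2.07 Å at the transition state. The forecast of 2.10 Å for N7-C8 turned out 0.03 Å too long, which counts as a hit. At the substituted nitrogen, the same structure has N4-C5 at 2.16 Å. The forecast of 2.35 Å for N4-C5 turned out 0.19 Å too long. The closed ring has N4-C5 at 1.46 Å at the product end of the path and N7-C8 at 1.48 Å.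

The bond orders are of Wiberg's kind, in the IAO basis and the charges are IAO charges, at B3LYP-D3(BJ)/def2-SVP. How far have the bonds come at the saddle point? The new bonds stand at a bond order of 0.30 for N4-C5 at the transition state and a bond order of 0.41 for N7-C8. The old ones stand at a bond order of 1.41 for N4-N9, a bond order of 1.49 for C5-C8 and a bond order of 2.09 for N9-N7. In terms of progress, N4-C5 has covered 32% of the way to its product bond order, and N7-C8 has covered 41% of the way to its product bond order. The two forming bonds have made 36% of their change in bond order on average, and the calculation also has a synchronicity of 0.87 at the transition state. The blind forecast that the transition state would be central does not hold: the saddle point is early.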